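`CC[c:4]1o[cH:6][cH:3][cH:2]1.FC(F)[CH:1]=[O:8]>>CC[C@:4]12O[C@H:6]([CH:3]=[CH:2]1)[C@H:1](C(F)F)[O:8]2`

`Cl[c:4]1o[cH:6][cH:3][cH:2]1.FC(F)[CH:1]=[O:8]>>FC(F)[C@@H:1]1[C@H:6]2O[C@:4](Cl)([CH:2]=[CH:3]2)[O:8]1`

The two reactions shown share their class: either one, taken from left to right as drawn, is a hetero-Diels-Alder reaction of a diene with a heterodienophile.

Both reactions use the same aldehyde, difluoroacetaldehyde, and a five-membered furan ring. On the left-hand side of each stand two separate molecules: the furan, with ring carbons C4, C2, C3 and C6 and its ring oxygen between C4 and C6, and the aldehyde, whose carbon C1 is double-bonded to O8 and bears the difluoromethyl group. On the right-hand side stands one bicyclic molecule. It has two bonds that the left-hand side lacks: C6-C1 and C4-O8. With them a new six-membered ring closes through C6, C3, C2, C4, O8 and C1, and the furan oxygen bridges C4 and C6. The double bonds of the left-hand side are gone: C6-C3, C2-C4 and C1-O8 each drops to a single bond, while C3-C2 rises to a double bond. The one group that changes is the substituent on C4: ethyl in the ethyl member, chlorine in the chloro member. On the left-hand side it sits on C4, the furan carbon next to the ring oxygen, and C4 is one of the atoms whose bonds change. On the right-hand side it sits on C4 too, which now also holds O8.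

Both reaction energies are defined alike: the difference between the separate, relaxed molecules of the two sides, with the left-hand side subtracted; which member has the lower, that is the more negative, reaction energy is said only for differences above 1.0 kcal/mol; neither the kind of energy nor the medium changes: each number is an electronic reaction energy in the gas phase; the same structures, those optimised at B3LYP-D3(BJ)/def2-SVP, are used at both levels.

The ethyl member's reaction energy at B3LYP-D3(BJ)/def2-SVP amounts to -3.4 kcal/mol, the chloro member's to -2.0 kcal/mol; the difference comes to 1.4 kcal/mol, and the lower value belongs to the ethyl member.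

Taken at B3LYP-D3(BJ)/def2-TZVP, the reaction energy is 2.3 kcal/mol in the ethyl member's case and 3.2 kcal/mol in the chloro member's: a difference of 0.9 kcal/mol, too close to call.

The difference, the chloro member's reaction energy less the ethyl member's, is itself a reaction energy: that of a formal exchange, the chloro member's reaction run forwards and the ethyl member's run backwards.

From B3LYP-D3(BJ)/def2-SVP to B3LYP-D3(BJ)/def2-TZVP, +5.7 kcal/mol is the shift of the ethyl member's reaction energy and +5.2 kcal/mol that of the chloro member's: the difference goes from +1.4 kcal/mol to +0.9 kcal/mol, a change of 0.5 kcal/mol.

For 1,499 counted pairs from 1,358 reactions of the class, by size, reaction energies shift by 7.2 kcal/mol in the median and differences change by 0.5 kcal/mol; eight in ten differences change by no more than 1.1 kcal/mol; ranking is possible at B3LYP-D3(BJ)/def2-SVP for 1,075 pairs: at B3LYP-D3(BJ)/def2-TZVP the ranking comes out the same in 990, opposite in 3, too close to call in 82; this pair is one of the pairs counted for the class.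

In the case of one more pair from this class, take the difference as it stands at B3LYP-D3(BJ)/def2-SVP and use that value at B3LYP-D3(BJ)/def2-TZVP: eight pairs out of ten stay within 1.1 kcal/mol; of the 1,075 ranked pairs the ranking survives in 990; for a single reaction energy the median shift is 7.2 kcal/mol: at least twice a difference's 0.5 kcal/mol; the 1.1 kcal/mol reflects how the differences scatter, not how accurate either level is.

This pair's own difference changes by 0.5 kcal/mol between the two settings, within the rule's 1.1 kcal/mol; the ranking that can be given at B3LYP-D3(BJ)/def2-SVP, with the ethyl member lower, is too close to call at B3LYP-D3(BJ)/def2-TZVP.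

How often such an estimate holds was counted on some computed cases of the class; for further cases it may hold less often.

The reaction energies are better taken from ωB97M-V/def2-TZVP, which on the same geometries gives -7.1 kcal/mol for the ethyl member and -6.2 kcal/mol for the chloro member. In electronic energy each step is therefore downhill, not uphill.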